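The bonds to make and break are my starting point, and I read them off this drawing: `COC(=O)[C:1](C)=[N+:7]=[N-:4].c1ccc(C[C:3]#[CH:8])nc1>>COC(=O)[C@:1]1(C)[N:7]=[N:4][CH:8]=[C:3]1Cc1ccccn1`. C1-C3 forms. N4-C8 forms. Those are the two new bonds, and no bond breaks outright. C1-N7 drops to a single bond. C3-C8 drops to a double bond. C1 is the diazo carbon, and it carries the methyl group and the ester group. C3 is the inner alkyne carbon, and it bears the methylene that links to the pyridine ring. C8 is the alkyne end and keeps its hydrogen. So the product ring closes with five atoms: C1, N7, N4, C8 and C3. The step drawn here, read from left to right, is a 1,3-dipolar cycloaddition of a diazo compound to an alkyne.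

Now the path itself. I take the saddle point and the minima on both sides as optimised at B3LYP-D3(BJ)/def2-SVP. Every other level I use is a single point on those geometries. At the saddle point the reacting atoms form a ring of five atoms. The shape there is s-trans: the non-reacting carbonyl group on C1 has its oxygen on the side of its bond to C1 away from the double bond C1-N7. So two questions stand open. How high is the barrier at the level of the geometry? How far does that number shift at each other level?

Energies enter here. Unless something else is named, barriers are counted from the separated molecules and given in electronic energy, in the gas phase, at B3LYP-D3(BJ)/def2-SVP. I commit to an order: one functional after another, and within each, one basis set after another. The shifts come first. The list opens with two levels of the same family as the geometry's own. For the first of them, from B3LYP-D3(BJ)/def2-SVP to B3LYP/6-31G(d)//B3LYP-D3(BJ)/def2-SVP the barrier, counted from the separated molecules, rises by 11.4 kcal/mol; both barriers are in electronic energy in the gas phase. For the second, from B3LYP-D3(BJ)/def2-SVP to B3LYP-D3(BJ)/def2-TZVP//B3LYP-D3(BJ)/def2-SVP the barrier, counted from the separated molecules, rises by 4.8 kcal/mol; both barriers are in electronic energy in the gas phase. A different functional comes next, at one level. There, from B3LYP-D3(BJ)/def2-SVP to PBE0-D3(BJ)/def2-TZVP//B3LYP-D3(BJ)/def2-SVP the barrier, counted from the separated molecules, rises by 4.2 kcal/mol; both barriers are in electronic energy in the gas phase. The last functional comes at two levels. With the first of these, from B3LYP-D3(BJ)/def2-SVP to ωB97X-D/def2-SVP//B3LYP-D3(BJ)/def2-SVP the barrier, counted from the separated molecules, rises by 3.9 kcal/mol; both barriers are in electronic energy in the gas phase. With the second, from B3LYP-D3(BJ)/def2-SVP to ωB97X-D/6-311+G(d,p)//B3LYP-D3(BJ)/def2-SVP the barrier, counted from the separated molecules, rises by 6.1 kcal/mol; both barriers are in electronic energy in the gas phase.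

Now the barriers themselves, in the same order, with the geometry's own level at the head. My first number is a barrier of 12.0 kcal/mol above the separated molecules, in electronic energy at B3LYP-D3(BJ)/def2-SVP in the gas phase. The first single point gives a barrier of 23.4 kcal/mol above the separated molecules, in electronic energy at B3LYP/6-31G(d)//B3LYP-D3(BJ)/def2-SVP in the gas phase. The second gives a barrier of 16.8 kcal/mol above the separated molecules, in electronic energy at B3LYP-D3(BJ)/def2-TZVP//B3LYP-D3(BJ)/def2-SVP in the gas phase. The next functional brings a barrier of 16.2 kcal/mol above the separated molecules, in electronic energy at PBE0-D3(BJ)/def2-TZVP//B3LYP-D3(BJ)/def2-SVP in the gas phase. The last pair opens with a barrier of 15.9 kcal/mol above the separated molecules, in electronic energy at ωB97X-D/def2-SVP//B3LYP-D3(BJ)/def2-SVP in the gas phase. It closes with a barrier of 18.1 kcal/mol above the separated molecules, in electronic energy at ωB97X-D/6-311+G(d,p)//B3LYP-D3(BJ)/def2-SVP in the gas phase.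

One question remains: what separates the two sides of the drawing in energy? I keep the same order. At the head stands a reaction energy of -51.1 kcal/mol between the separate, relaxed molecules of the two sides, in electronic energy at B3LYP-D3(BJ)/def2-SVP in the gas phase. Then comes a reaction energy of -42.1 kcal/mol between the separate, relaxed molecules of the two sides, in electronic energy at B3LYP/6-31G(d)//B3LYP-D3(BJ)/def2-SVP in the gas phase. The next entry is a reaction energy of -43.6 kcal/mol between the separate, relaxed molecules of the two sides, in electronic energy at B3LYP-D3(BJ)/def2-TZVP//B3LYP-D3(BJ)/def2-SVP in the gas phase. The entry behind it is a reaction energy of -52.8 kcal/mol between the separate, relaxed molecules of the two sides, in electronic energy at PBE0-D3(BJ)/def2-TZVP//B3LYP-D3(BJ)/def2-SVP in the gas phase. Then I note a reaction energy of -56.4 kcal/mol between the separate, relaxed molecules of the two sides, in electronic energy at ωB97X-D/def2-SVP//B3LYP-D3(BJ)/def2-SVP in the gas phase. The list closes with a reaction energy of -52.3 kcal/mol between the separate, relaxed molecules of the two sides, in electronic energy at ωB97X-D/6-311+G(d,p)//B3LYP-D3(BJ)/def2-SVP in the gas phase.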